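Bonds to make and break, read off `[CH3:5][OH:3].CCOC(=O)C(C)(C)[CH:9]=[O:8]>>[CH2:5]=[O:3].CCOC(=O)C(C)(C)[CH2:9][OH:8]`: H5-C9 and H3-O8 are to form, H5-C5 and O3-H3 are to break. The step drawn here, read from left to right, is an uncatalysed transfer of two hydrogens from an alcohol to a carbonyl group.

The alcohol `[CH3:5][OH:3]` is methanol: C5 carries three hydrogens, H5 among them, and is joined to O3, and O3 carries H3. The other molecule, `CCOC(=O)C(C)(C)[CH:9]=[O:8]`, is an aldehyde. C9 is double-bonded to O8, carries one hydrogen and is joined to a carbon that bears no hydrogen at all. That neighbouring carbon holds two methyl groups and an ethyl ester group. O8 has C9 as its one neighbour. None of the atoms in the ester group or the methyl groups carries a label, and their bonds are drawn the same on both sides. Neither molecule holds a ring as drawn, and every species is neutral as drawn, with two molecules on each side of the arrow.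

The two hydrogens travel different routes: H5 passes from C5 to C9, carbon to carbon, and H3 passes from O3 to O8, oxygen to oxygen. C5-O3 rises to a double bond, and C9-O8 drops to a single bond.

Now the products. `[CH2:5]=[O:3]` is formaldehyde, with two hydrogens left on C5 and none on O3. `CCOC(=O)C(C)(C)[CH2:9][OH:8]` is a primary alcohol: C9 now bears two hydrogens, the former H5 among them, and O8 bears the former H3.

Barriers from the separated molecules, in electronic energy, in the gas phase, on geometries optimised at B3LYP-D3(BJ)/def2-SVP. From M06-2X/def2-TZVP to ωB97M-V/def2-TZVP this step's barrier goes from 26.7 kcal/mol to 28.3 kcal/mol: by +1.6 kcal/mol. Of its class 92 steps are computed alike: for them that move has a median of +1.3 kcal/mol, and eight of ten lie between +0.9 kcal/mol and +1.6 kcal/mol: this step lies at the upper edge of that span. What to allow for on a next step of this class computed alike: 0.4 kcal/mol around the barrier at M06-2X/def2-TZVP with the class's median added, as in eight of ten or more of these steps. For this step too the sum came within the allowance: 28.0 kcal/mol, 0.3 kcal/mol from its barrier at ωB97M-V/def2-TZVP; without the median added the miss is 1.6 kcal/mol; this step is one of the 92 steps counted.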